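Start with the drawing: `COC(OC)[C:2](=[C:4]=[O:8])[C:6](C)=[O:5].CO[C:1]#[CH:3]>>COC(OC)[c:2]1[c:4](=[O:8])[cH:3][c:1](OC)[o:5][c:6]1C`. On the left, C2 carries the dimethoxymethyl group and sits between the ketene carbon C4, which holds O8, and C6, which carries a methyl group and the ketone oxygen O5. In the second molecule, C1 carries a methoxy group and C3 carries a hydrogen. The product has a six-membered ring with one oxygen in it. Two bonds form, O5-C1 and C4-C3, and they close that ring.

The step drawn here, read from left to right, is a [4+2] cycloaddition of an alpha-oxoketene with an alkyne to a 4H-pyran-4-one.

Before any energy is on the table, a chemist would want to know how hard this step should be. The forecaster reasoned that the ketene should be highly reactive and that the methoxy alkyne should match it well. The forecaster judged that the ketene would need small distortion, and it expected a low barrier for a cycloaddition. The forecaster expected a strongly negative reaction energy because sigma bonds should replace pi bonds and a conjugated ring should result.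

How high is the climb? What follows is electronic energy at ωB97M-V/def2-TZVP on geometries from B3LYP-D3(BJ)/def2-SVP in the gas phase wherever nothing else is named, with each barrier counted from the separated molecules. The saddle point comes out with a barrier of 13.2 kcal/mol in electronic energy above the separated molecules at ωB97M-V/def2-TZVP//B3LYP-D3(BJ)/def2-SVP in the gas phase. The blind forecast of 12.0 kcal/mol for the barrier in electronic energy above the separated molecules at ωB97M-V/def2-TZVP//B3LYP-D3(BJ)/def2-SVP in the gas phase was 1.2 kcal/mol too low, which counts as a hit.

That is the bare figure, and anyone planning a reaction will ask what the other kinds of energy make of it. Zero-point energy comes first on that walk, with a barrier of 14.1 kcal/mol in electronic energy with zero-point energy above the separated molecules at ωB97M-V/def2-TZVP//B3LYP-D3(BJ)/def2-SVP in the gas phase. Enthalpy comes next, with a barrier of 13.5 kcal/mol in enthalpy above the separated molecules at ωB97M-V/def2-TZVP//B3LYP-D3(BJ)/def2-SVP in the gas phase. Free energy brings a barrier of 26.8 kcal/mol in free energy (harmonic, 1 atm) above the separated molecules at ωB97M-V/def2-TZVP//B3LYP-D3(BJ)/def2-SVP in the gas phase. The treatment of the low modes is the next choice, and it brings a barrier of 27.4 kcal/mol in free energy (low modes after Grimme, 1 atm) above the separated molecules at ωB97M-V/def2-TZVP//B3LYP-D3(BJ)/def2-SVP in the gas phase.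

The standard state of a free energy for a dissolved species is the reference concentration at which that free energy is counted. Changing it in the harmonic treatment brings a barrier of 24.9 kcal/mol in free energy (harmonic, 1 M) above the separated molecules at ωB97M-V/def2-TZVP//B3LYP-D3(BJ)/def2-SVP in the gas phase.

Now keep the structures and swap the method. Keeping the structures of the saddle point and of the minima on both sides as B3LYP-D3(BJ)/def2-SVP gave them, the barrier in electronic energy above the separated molecules in the gas phase is 6.3 kcal/mol at B3LYP-D3(BJ)/def2-SVP, 5.8 kcal/mol at PBE0-D3(BJ)/def2-SVP, 8.6 kcal/mol at PBE0-D3(BJ)/def2-TZVP, 14.4 kcal/mol at ωB97X-D/def2-TZVP and 13.2 kcal/mol at ωB97M-V/def2-TZVP.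

Continuum solvent models come last. Going from the gas phase to a conductor-like polarizable continuum model of toluene at B3LYP-D3(BJ)/def2-SVP, in electronic energy, raises the barrier, counted from the separated molecules, by 1.2 kcal/mol. Going from the gas phase to a conductor-like polarizable continuum model of acetonitrile at B3LYP-D3(BJ)/def2-SVP, in electronic energy, raises the barrier, counted from the separated molecules, by 2.1 kcal/mol.

Where does the step lead? The path ends with a reaction energy of -57.2 kcal/mol in electronic energy between the minima at the two ends of the path at ωB97M-V/def2-TZVP//B3LYP-D3(BJ)/def2-SVP in the gas phase. The step shows a reaction energy of -71.7 kcal/mol in electronic energy between the separate, relaxed molecules of the two sides at ωB97M-V/def2-TZVP//B3LYP-D3(BJ)/def2-SVP in the gas phase. The blind forecast of -62.0 kcal/mol for the reaction energy in electronic energy between the separate, relaxed molecules of the two sides at ωB97M-V/def2-TZVP//B3LYP-D3(BJ)/def2-SVP in the gas phase was 9.7 kcal/mol too high.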